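`Cl[C:3]1=[CH:2][C:7](=[O:1])[C:6](=[O:8])[O:10]1`

A chlorine on C3, a hydrogen on C2 and two neighbouring carbonyl groups, at C7 and C6, are the groups drawn around the reacting atoms in `Cl[C:3]1=[CH:2][C:7](=[O:1])[C:6](=[O:8])[O:10]1>>Cl[C:3]([CH:2]=[C:7]=[O:1])=[O:10].[C-:6]#[O+:8]`.

The step drawn here, read from left to right, is a loss of carbon monoxide from a furan-2,3-dione to an alpha-oxoketene.

What is the molecule on the left? `[O:1]=[C:7]1[CH:2]=[C:3](Cl)[O:10][C:6]1=[O:8]` is a five-membered ring of C3, C2, C7, C6 and O10, with a double bond between C3 and C2.

What stands on the right? There are two molecules: `[O:1]=[C:7]=[CH:2][C:3](=[O:10])Cl`, an open chain running O10, C3, C2, C7, O1, with the acid chloride at one end and the ketene at the other, and `[C-:6]#[O+:8]`, carbon monoxide, made of C6 and O8.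

Which bonds are gone, and which are new? O10-C6 breaks and C6-C7 breaks. No pair of atoms unbonded on the left is joined on the right. O10-C3 rises to a double bond, C7-C2 rises to a double bond, and C2-C3 drops to a single bond. C6-O8 is drawn double on the left and triple on the right.

Only the level of the energy changes: the geometries are those of B3LYP-D3(BJ)/def2-SVP; electronic energies in the gas phase are used throughout; a reaction energy is the difference between the separate, relaxed molecules of the two sides.

From B3LYP-D3(BJ)/def2-SVP to ωB97M-V/def2-TZVP this step's reaction energy goes from 7.3 kcal/mol to 1.8 kcal/mol; that is a shift of -5.5 kcal/mol.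

Within the class, over 350 counted steps, shifts run from -8.7 kcal/mol to -6.3 kcal/mol in eight cases of ten, with a median of -8.0 kcal/mol; this step is among those counted and lies over that span.

For a further step in this class, the estimate of the reaction energy at ωB97M-V/def2-TZVP is the value at B3LYP-D3(BJ)/def2-SVP less 8.0 kcal/mol, allowing 1.7 kcal/mol, as far as that span reaches from the median; the margin tells how well the one level can stand in for the other in this class, not how accurate either is.

Applied to this step, the rule turns 7.3 kcal/mol into -0.7 kcal/mol (less 8.0 kcal/mol); the value computed at ωB97M-V/def2-TZVP is 1.8 kcal/mol; 2.5 kcal/mol apart, outside the margin.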